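The propyl member is drawn as `CCC[C@@:3]1(C)[CH2:8][C:5](=O)[O:9]1>>CCC[C:3](C)=[CH2:8].O=[C:5]=[O:9]`, and the 3-chlorophenyl member as `C[C@@:3]1(c2cccc(Cl)c2)[CH2:8][C:5](=O)[O:9]1>>C[C:3](c1cccc(Cl)c1)=[CH2:8].O=[C:5]=[O:9]`. Taken from left to right as drawn, the one reaction is a loss of carbon dioxide from a beta-lactone ([2+2] cycloreversion to an alkene) and so is the other.

The single change between the two structures lies on C3: the propyl member carries a propyl group there, and the 3-chlorophenyl member a 3-chlorophenyl group. On the left-hand side of each reaction stands one molecule with a four-membered lactone ring. Its ring atoms are C3, C8, C5 and O9. C3 also bears a methyl group beside the changed group, C8 is a ring methylene, and C5 is the carbonyl carbon with its exocyclic oxygen. On the right-hand side stand two molecules: an alkene with C3 and C8 as its double-bonded carbons, and carbon dioxide, made up of C5, O9 and the carbonyl oxygen. In both reactions C8-C5 breaks and C3-O9 breaks. C8-C3 rises to a double bond, and O9-C5 rises to a double bond. The changed group is bonded directly to C3, an atom whose bonds change: a ring carbon on the left-hand side, an alkene carbon on the right-hand side. The chlorine of the 3-chlorophenyl member stands further off, at the meta position of the benzene ring.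

The level B3LYP-D3(BJ)/def2-SVP and the gas phase are common to the four reaction energies; the structures of reactants and products were optimised once, at B3LYP-D3(BJ)/def2-SVP, and their harmonic frequencies come from that level too; lower means more negative or less positive, and a lower member is named only where the two differ by more than 1.0 kcal/mol; a reaction energy is, for both members, the difference between the separate, relaxed molecules of the two sides, left-hand side subtracted from right-hand side; each free energy is that of ideal gases at 1 atm and 298.15 K; where one molecule becomes two, vibration is traded for the free motion of a further molecule, and the entropy so gained puts the reaction energy in free energy below the electronic one. For the reaction energy in electronic energy the calculation returns -6.1 kcal/mol for the propyl member and -8.6 kcal/mol for the 3-chlorophenyl member; the two differ by 2.5 kcal/mol, with the 3-chlorophenyl member the lower. The propyl member's reaction energy in free energy amounts to -20.1 kcal/mol, the 3-chlorophenyl member's to -22.0 kcal/mol; the two differ by 1.9 kcal/mol, with the 3-chlorophenyl member the lower. Run the 3-chlorophenyl member's reaction forwards and the propyl member's backwards, on paper: the energy of that exchange is the 3-chlorophenyl member's reaction energy less the propyl member's. The step from electronic energy to free energy changes the reaction energy of the propyl member by -14.0 kcal/mol and that of the 3-chlorophenyl member by -13.4 kcal/mol; the difference was -2.5 kcal/mol and becomes -1.9 kcal/mol: a change of 0.6 kcal/mol. Within the class (196 counted pairs from 106 reactions), a reaction energy shifts by 13.7 kcal/mol in the median, a difference by 0.4 kcal/mol (sizes only); eight in ten differences change by 0.7 kcal/mol at most; 140 pairs can be ranked in electronic energy, and in free energy the ranking is unchanged in 133, reversed in none and lost, as too close, in 7; this pair is part of that count. If the pair is a new one of this class, the difference in electronic energy is kept as the estimate in free energy, with 0.7 kcal/mol either way covering eight cases out of ten; the lower member stays the lower in 133 of 140 pairs that can be ranked; one reaction energy alone shifts by 13.7 kcal/mol in the median, at least double the 0.4 kcal/mol of a difference; the 0.7 kcal/mol reflects how the differences scatter, not how accurate the harmonic treatment is. In this pair the difference changes by 0.6 kcal/mol, within the rule's 0.7 kcal/mol; and the 3-chlorophenyl member keeps the lower reaction energy from electronic energy to free energy.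

How often such an estimate holds was counted on some computed cases of the class; for further cases it may hold less often.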